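Straight off the drawing, `C[Si](C)(C)[C:4](C)=[N+:8]=[N-:1].Cl[C:3]#[CH:6]>>C[Si](C)(C)[C@:4]1(C)[N:8]=[N:1][C:3](Cl)=[CH:6]1`: C4 carries a trimethylsilyl group and a methyl group, and it is the carbon end of the diazo unit. C4 is double-bonded to N8, which is drawn with a positive charge, and N8 is double-bonded to the terminal N1, which is drawn with a negative charge. The other molecule is chloroacetylene: C3 bears the chlorine, C6 bears the hydrogen, and a triple bond joins them.

Two bonds form between the molecules. C4-C6 joins the diazo carbon to the hydrogen-bearing alkyne carbon, and N1-C3 joins the terminal nitrogen to the chlorine-bearing carbon. In the same step, C4-N8 drops to a single bond, C6-C3 goes from triple to double, and the charges drawn on N8 and N1 are gone.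

The product has a new ring of five atoms. C4 now has four single bonds and is a stereocentre as drawn. C3 now bears N1 beside its chlorine, and C6 bears C4 beside its hydrogen.

For this reaction's class there is a card (the numbers of one class's reactions, counted together), made from 31 reactions that we computed ourselves; as drawn, each is a 1,3-dipolar cycloaddition of a diazo compound to an alkyne; they all pair a diazo compound with a terminal alkyne; the card takes, of each reaction, the path that bonds the substituted carbon of the alkyne to the nitrogen end of the dipole. The setting: electronic energy, ωB97M-V/def2-TZVP//B3LYP-D3(BJ)/def2-SVP, the gas phase; a barrier is measured from the separated molecules. Eight of ten barriers of the card lie between 10.4 kcal/mol and 18.7 kcal/mol; the median is 15.5 kcal/mol. The card checks itself: one member is left out and estimated by the median of the rest, and so each in turn; the mean miss is 2.5 kcal/mol, and for 55% of the members the estimate comes within two kcal/mol. This reaction's own estimate, made without it, is 15.6 kcal/mol. This reaction's calculated barrier is 14.2 kcal/mol. This reaction's barrier falls inside the span of eight of ten of the card's barriers. Estimate and calculation lie 1.4 kcal/mol apart, the estimate too high; on the mean the card errs by 2.5 kcal/mol, so this miss is the smaller. At the saddle point, in eight of ten of the card's reactions C4-C6 measures between 2.17 Å and 2.25 Å; the card's estimate is 2.22 Å, the calculated length 2.28 Å; in eight of ten of the card's reactions N1-C3 measures between 2.26 Å and 2.41 Å; the card's estimate is 2.36 Å, the calculated length 2.32 Å.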